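The question is which bonds change in `CC[N-:2]/[N+:1](C)=[N:4]/C.COC(=O)[CH:3]=[CH2:7]>>CC[N:2]1[N:1](C)[N:4](C)[C@@H:3](C(=O)OC)[CH2:7]1`, and where the barrier of this step stands in its class. As drawn, from left to right, this step is a 1,3-dipolar cycloaddition of an azimine to an alkene. The azimine `CC[N-:2]/[N+:1](C)=[N:4]/C` is an open chain of three nitrogens. N2, at one end, carries an ethyl group and the formal negative charge. N1, in the middle, carries a methyl group and the formal positive charge. N4, at the other end, carries a methyl group and is joined to N1 by a double bond. The alkene `COC(=O)[CH:3]=[CH2:7]` is methyl acrylate: C3 carries the methoxycarbonyl group and one hydrogen, and C7 is an unsubstituted methylene end. Two bonds form: N4-C3 joins the methyl-bearing end of the chain to the substituted alkene carbon, and N2-C7 joins the ethyl-bearing end to the methylene carbon. N4-N1 drops to a single bond, and C3-C7 drops to a single bond. The product `CC[N:2]1[N:1](C)[N:4](C)[C@@H:3](C(=O)OC)[CH2:7]1` is a neutral five-membered ring of three adjacent nitrogens and two carbons, and C3 is drawn with a defined configuration. The zero of every barrier is the separated molecules; nothing was optimised in a solvent model: the gas-phase geometries are kept, and the energy in such a model is computed on them as they are; the level is B3LYP-D3(BJ)/def2-SVP throughout, and the kind of energy is electronic. From the gas phase to a conductor-like polarizable continuum model of toluene this step's barrier goes from 6.4 kcal/mol to 7.7 kcal/mol: the change of medium shifts the barrier by +1.3 kcal/mol. With 203 steps of this class counted, a median shift of +2.3 kcal/mol is found, and a span of +1.0 kcal/mol to +3.5 kcal/mol for eight of ten; this step belongs to those counted and lies within that span. Where a further step of this class comes in, the class's rule gives that step's barrier in the conductor-like model of toluene as the one in the gas phase plus 2.3 kcal/mol, the margin being 1.3 kcal/mol (so far does the span reach from its median); no error of a continuum model is in that margin, only the spread of the shift; with 1.3 kcal/mol of margin on 2.3 kcal/mol, eight cases of ten share the sign of the shift, while its size runs from +1.0 kcal/mol to +3.5 kcal/mol. This step's barrier by the rule is 6.4 kcal/mol plus 2.3 kcal/mol, which is 8.7 kcal/mol; the calculation in the conductor-like model of toluene gives 7.7 kcal/mol; the two lie 1.0 kcal/mol apart, inside the margin; had nothing been added, 1.3 kcal/mol would lie between the two. The path computed for this step runs through the exo saddle point.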